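`COc1ccccc1[C:5]1=[C:8](C(F)(F)F)[CH2:4][S:2](=O)(=O)[CH2:9]1>>COc1ccccc1[C:5]([C:8](C(F)(F)F)=[CH2:4])=[CH2:9].O=[S:2]=O`

`COC(=O)[C:5]1=[C:8](C(F)(F)F)[CH2:4][S:2](=O)(=O)[CH2:9]1>>COC(=O)[C:5]([C:8](C(F)(F)F)=[CH2:4])=[CH2:9].O=[S:2]=O`

The pair shown is made of two reactions of a single class: from left to right as drawn, a cheletropic loss of sulfur dioxide from a 3-sulfolene to a diene each time.

The 2-methoxyphenyl member and the methoxycarbonyl member share one kind of ring on the left-hand side: five atoms, four of them carbon and one sulfur, with two oxygen atoms on the sulfur and one carbon-carbon double bond in the ring. S2 is bonded to the methylene carbons C4 and C9, C4 is bonded to C8, C9 is bonded to C5, and the double bond joins C5 and C8. C8 carries a trifluoromethyl group in each member. The right-hand side of each reaction holds two molecules: an open-chain diene and sulfur dioxide. The C4-S2 and C9-S2 bonds break, so the ring opens, and S2 with its two oxygen atoms makes up the sulfur dioxide. C4-C8 rises to a double bond, C5-C9 rises to a double bond, and C8-C5 drops to a single bond. C4 and C9 are the two methylene ends of the diene. The one group that is changed stands on C5, an atom whose bonds change, on both sides of each reaction. On the left-hand side, C5 is a ring atom of the double bond; on the right-hand side, it is a diene carbon between C9 and C8. In the 2-methoxyphenyl member, a benzene ring carbon is bonded to C5, and the methoxy group stands on the ring carbon next to it. In the methoxycarbonyl member, a carbonyl carbon is bonded to C5 and carries the methoxy oxygen.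

Lower means further towards the negative; at 1.0 kcal/mol or less apart, two reaction energies are too close to call; the four numbers rest on the structures optimised in the gas phase; right-hand side less left-hand side, taken between the separate, relaxed molecules of the two sides: that is either member's reaction energy; the reaction energies compared are electronic ones, from the single level B3LYP-D3(BJ)/def2-SVP. The reaction energies in the gas phase are 9.8 kcal/mol (the 2-methoxyphenyl member) and 6.3 kcal/mol (the methoxycarbonyl member): the methoxycarbonyl member is lower in reaction energy by 3.5 kcal/mol. In a conductor-like polarizable continuum model of acetonitrile, 12.8 kcal/mol is computed as the reaction energy of the 2-methoxyphenyl member, 9.1 kcal/mol as that of the methoxycarbonyl member; the methoxycarbonyl member's reaction energy is the lower of the two, by 3.7 kcal/mol. The difference, the methoxycarbonyl member's reaction energy less the 2-methoxyphenyl member's, is itself a reaction energy: that of a formal exchange, the methoxycarbonyl member's reaction run forwards and the 2-methoxyphenyl member's run backwards. Between the gas phase and the conductor-like model of acetonitrile the shifts in reaction energy are +3.0 kcal/mol for the 2-methoxyphenyl member, +2.8 kcal/mol for the methoxycarbonyl member; that takes the difference from -3.5 kcal/mol to -3.7 kcal/mol: a change of 0.2 kcal/mol. For 365 pairs from 285 reactions of the class, a reaction energy shifts by 3.2 kcal/mol in the median, a difference by 0.5 kcal/mol (sizes only); eight in ten differences change by 0.9 kcal/mol at most; a lower member can be named in the gas phase in 269 pairs: in the conductor-like model of acetonitrile the same member is lower in 258, the other in none, and the call is too close in 11; this pair was itself counted. If the pair is a new one of this class, the difference in the conductor-like model of acetonitrile can be put equal to the one in the gas phase, a rule that is off by 0.9 kcal/mol or less eight times out of ten; in 258 of the 269 ranked pairs the lower member stays the same; the 0.5 kcal/mol of a difference compares with 3.2 kcal/mol for a reaction energy on its own: at least double; the counts compare one setting with the other and give no verdict on the continuum model. This pair's own difference changes by 0.2 kcal/mol between the two settings, within the rule's 0.9 kcal/mol; the ranking is the same both times: the methoxycarbonyl member lies lower in the gas phase and in the conductor-like model of acetonitrile.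

How often such an estimate holds was counted on some computed cases of the class; for further cases it may hold less often.

Oxidised sulfur needs a larger basis than def2-SVP. On the same geometries the more reliable ωB97M-V/def2-TZVP gives gas-phase reaction energies of +18.0 kcal/mol for the 2-methoxyphenyl member and +14.4 kcal/mol for the methoxycarbonyl member.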